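`COc1ccc([C:2]2=[CH:9][O:8][C:5]2(C)C)cc1>>COc1ccc([C:2]([CH:9]=[O:8])=[C:5](C)C)cc1`

`C[C:5]1(C)[O:8][CH:9]=[C:2]1C(=O)C(F)(F)F>>C[C:5](C)=[C:2](C(=O)C(F)(F)F)[CH:9]=[O:8]`

One class holds both reactions shown: taken from left to right as drawn, either one is a four-electron ring opening of a 2H-oxete.

The 4-methoxyphenyl member and the trifluoroacetyl member share one reacting skeleton and one set of labels. The left-hand side of each holds a four-membered ring with one oxygen atom and one carbon-carbon double bond. Around that ring the atoms run C2, C9, O8 and C5, and back to C2; C2 and C9 are the doubly bonded pair, and C5 carries two methyl groups. The right-hand side of each is an unsaturated aldehyde with no such ring: C9 is the aldehyde carbon, attached to C2, and C2 is doubly bonded to C5. The bond O8-C5 breaks. O8-C9 rises to a double bond, C2-C5 rises to a double bond, and C9-C2 drops to a single bond. The one group that is changed is the substituent on C2: a 4-methoxyphenyl group, attached through a ring carbon, in the 4-methoxyphenyl member, and a trifluoroacetyl group, attached through its carbonyl carbon, in the trifluoroacetyl member. On both sides of each reaction this group stands directly on C2, an atom whose bonds change, and next to C5 and C9.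

For both members the reaction energy is taken between the reactant and the product, each at its lowest located minimum, right-hand side less left-hand side; which member has the lower, that is the more negative, reaction energy is said only for differences above 1.0 kcal/mol; reactants and products keep their gas-phase structures, and the solvent model is applied to these in a single-point calculation; the level B3LYP-D3(BJ)/def2-SVP and electronic energy are common to the four reaction energies.

For the reaction energy in the gas phase the calculation returns -19.6 kcal/mol for the 4-methoxyphenyl member and -13.3 kcal/mol for the trifluoroacetyl member: a difference of 6.3 kcal/mol, and the 4-methoxyphenyl member lies lower.

In a conductor-like polarizable continuum model of toluene the reaction energy of the 4-methoxyphenyl member is -19.6 kcal/mol and that of the trifluoroacetyl member -13.4 kcal/mol; the difference comes to 6.2 kcal/mol, and the lower value belongs to the 4-methoxyphenyl member.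

The difference, the trifluoroacetyl member's reaction energy less the 4-methoxyphenyl member's, is what a formal exchange would cost or give: the trifluoroacetyl member's reaction forwards together with the 4-methoxyphenyl member's backwards.

The shifts from the gas phase to the conductor-like model of toluene are 0.0 kcal/mol (the 4-methoxyphenyl member) and -0.1 kcal/mol (the trifluoroacetyl member): the difference goes from +6.3 kcal/mol to +6.2 kcal/mol, a change of 0.1 kcal/mol.

The count for this class covers 368 pairs built from 264 reactions: by size, reaction energies shift by 0.5 kcal/mol in the median and differences change by 0.3 kcal/mol; eight in ten differences change by no more than 0.6 kcal/mol; for the 303 pairs that can be ranked in the gas phase, the ranking in the conductor-like model of toluene is the same in 295, reversed in none and too close to call in 8; this pair was itself counted.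

For one more pair from the class, the difference in the gas phase is kept as the estimate in the conductor-like model of toluene, with 0.6 kcal/mol either way covering eight cases out of ten; of the 303 ranked pairs the ranking survives in 295; one reaction energy alone shifts by 0.5 kcal/mol in the median, more than the 0.3 kcal/mol of a difference but short of double; the accuracy of the continuum model is not what these counts test.

Held against that rule, this pair's difference changes by 0.1 kcal/mol, within the rule's 0.6 kcal/mol; and the 4-methoxyphenyl member keeps the lower reaction energy from the gas phase to the conductor-like model of toluene.

How often such an estimate holds was counted on some computed cases of the class; for further cases it may hold less often.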